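I start where the forecaster started. It could see the structures, the bonds that change, the level and the medium. It could see no computed number. I write the reaction down as drawn: `C=[CH:4]C.C=[CH:1][NH:5]O>>C=[C:4](C)[NH:5]O.C=[CH2:1]`. Partner A is `C=[CH:4]C`, which bears H4 and C4, and partner B is `C=[CH:1][NH:5]O`, which bears C1 and N5. I read the drawing atom by atom. C4 carries H4 and a methyl group. C1 carries N5, and N5 carries a hydroxyl group. C4-H4 breaks and N5-C1 breaks. H4-C1 forms and C4-N5 forms. So two bonds break and two form, and the reacting atoms make a ring of four atoms at the transition state.

Now the forecaster's line of thought. The forecaster reasoned that this was a four-centre exchange of two sigma bonds. It judged that exchange electronically disfavoured for a suprafacial array. It reasoned that the hydrogen had a single spherical orbital to bridge two carbons. It reasoned that the nitrogen had to migrate between two alkene carbons in the same moment. It expected the methyl on C4 and the hydroxyl on N5 to give no orbital relief. The forecaster guessed a figure for the barrier from this reasoning. It reasoned that the reaction would be almost thermoneutral, since a vinylic hydrogen and a vinylic nitrogen were being swapped between two similar alkenes. It expected a central transition state. Both bonds to H4 should be stretched alike, and the two carbon-nitrogen bonds should be changed alike. The forecaster guessed a value for the stretched C4-H4 bond. It guessed another value for the new C4-N5 bond and expected that bond to be still long.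

I leave the forecast there and turn to the calculation. I take the geometry bond by bond. The bond to H4 on C4 comes first for me. The path opens with a C4-H4 distance of 1.10 Å at the reactant end of the path. The saddle point has a C4-H4 distance of 1.57 Å at the transition state. The forecast of 1.38 Å for C4-H4 came out 0.19 Å too short.

Now I go to the new bond on C4. Its target is a C4-N5 distance of 1.41 Å at the product end of the path. The optimised saddle point has a C4-N5 distance of 1.50 Å at the transition state. The forecast of 1.95 Å for C4-N5 came out 0.45 Å too long.

Two bonds remain, and I take them in turn. The bond that N5 gives up opens with an N5-C1 distance of 1.39 Å at the reactant end of the path and stands at an N5-C1 distance of 1.47 Å at the transition state. The bond that H4 is heading for stands at an H4-C1 distance of 1.74 Å, with an H4-C1 distance of 1.09 Å at the product end of the path as its target.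

Geometry is settled, so I can ask about energy. What follows is electronic energy at ωB97M-V/def2-TZVP on geometries from B3LYP-D3(BJ)/def2-SVP in the gas phase wherever nothing else is named, with each barrier counted from the complex of the two partners. What does it cost to bend each partner into the shape of the saddle point? The electronic distortion energy of partner A at B3LYP-D3(BJ)/def2-SVP in the gas phase, 73.3 kcal/mol, is larger than that of partner B, 20.6 kcal/mol. Against that cost stands an electronic interaction energy of -13.3 kcal/mol between the two distorted partners at the transition state at B3LYP-D3(BJ)/def2-SVP in the gas phase. How high is the climb itself? On the geometries optimised at B3LYP-D3(BJ)/def2-SVP, the saddle point's and those of the minima on both sides, the barrier in electronic energy above the complex of the two partners in the gas phase comes to 83.5 kcal/mol at B3LYP-D3(BJ)/def2-SVP, 87.5 kcal/mol at M06-2X/def2-TZVP and 89.2 kcal/mol at ωB97M-V/def2-TZVP. The blind forecast of 62.0 kcal/mol for the barrier in electronic energy above the complex of the two partners at ωB97M-V/def2-TZVP//B3LYP-D3(BJ)/def2-SVP in the gas phase came out 27.2 kcal/mol too low.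

One question is left: what the electrons are doing at the top. The bond orders are of Wiberg's kind, in the IAO basis and the charges are IAO charges, at B3LYP-D3(BJ)/def2-SVP. I begin with the frontier orbitals. The gap from the HOMO of partner A to the LUMO of partner B at B3LYP-D3(BJ)/def2-SVP, 7.2 eV, is larger than the gap from the HOMO of partner B to the LUMO of partner A at B3LYP-D3(BJ)/def2-SVP, 6.4 eV. Now the flow of charge between the partners. Partner B has given up 0.20 e of charge at the transition state, and partner A has taken up 0.20 e of charge at the transition state. I look at the migrating atom next. The path opens with H4 with a charge of 0.13 e at the reactant end of the path, and the saddle point has H4 with a charge of -0.12 e at the transition state.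

Then the bond orders, pair by pair. The bond order of H4-C1 at the transition state, 0.26, is smaller than that of C4-N5, 0.87. The bond order of C4-H4 at the transition state, 0.36, is smaller than that of N5-C1, 0.93.

What does the path look like as a whole? The path runs in two stages through a single transition state, with no minimum between them. On the sequence, along the path C4-N5 changes before C4-H4. Also, along the path N5-C1 lags behind C4-H4.

How far has each bond come at the top? I go through all four. C4-N5 has covered 80% of the way to its product bond order at the transition state. C4-H4 has covered 62% of the way to its product bond order. H4-C1 has covered 28% of the way to its product bond order. N5-C1 has covered 18% of the way to its product bond order. So C4-N5 has changed much more than N5-C1, against the forecaster's guess that the two would be changed alike. The four forming and breaking bonds have made 47% of their change in bond order on average. The blind forecast that the transition state would be central holds: the saddle point is central.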